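We begin with the bonds that change, read straight off the structures: `[H]/N=[C:3](/[C:9](C)=[N:4]/C)[N:5](N)N>>C[N:4]([C:9](C)=[C:3]=N)[N:5](N)N`. The reactant is an amidine-type carbon that carries an imine hydrogen on its nitrogen, a nitrogen with two amino groups, and a neighbouring methyl ketimine. In the product the nitrogen with the two amino groups sits on the former imine nitrogen. N5-N4 forms, N5-C3 breaks, and the reacting atoms make a ring of four atoms at the transition state.

The IAO charges on the labelled atoms, at B3LYP-D3(BJ)/def2-SVP, in e, each at the reactant end of the path, at the transition state and at the product end: N5 -0.10, 0.16, 0.00; C3 0.21, 0.16, 0.12; C9 0.15, -0.08, -0.01; N4 -0.29, -0.20, -0.14.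

N5 is the nitrogen that bears the two amino groups, the atom that leaves one neighbour for another, and of the three places it is at the transition state that N5 is most positive: by 0.26 e against the reactant end of the path, by 0.16 e against the product end. C9 is the methyl-bearing carbon between the amidine carbon and the imine nitrogen, and here the largest shift toward negative charge among the labelled atoms on the way to the transition state is C9's: 0.23 e.

Once more in the order reactant end of the path, transition state, product end, the bonds that change have these Wiberg orders (IAO basis, at B3LYP-D3(BJ)/def2-SVP): N5-N4 0.00, 0.58, 0.98; N5-C3 0.98, 0.74, 0.01; C3-C9 0.99, 1.39, 1.69; C9-N4 1.83, 1.14, 1.03.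

The new nitrogen-nitrogen bond and the old bond from N5 to the amidine carbon both end at the migrating nitrogen, and for these two at the transition state N5-N4, which forms, has gone through 59% of its change in bond order, the most among the bonds that form or break, and N5-C3, which breaks, through 25%, the least. N5-N4 makes up 85% of the stretching of the two forming and breaking bonds in the transition state's imaginary mode (523i cm-1): the largest share.

Reactant end of the path, transition state, product end: in that order, the sum of the Wiberg orders of the changing bonds that end at one atom: N5 (N5-N4 and N5-C3): 0.98, 1.32, 0.99, the transition state's the highest of the three; C9 (C3-C9 and C9-N4): 2.82, 2.53, 2.72, the transition state's the lowest of the three.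

Highest at the transition state, by 0.10 or more against both ends, in 97, neither highest nor lowest by that much in 2, lowest in 1: that is how the sum of the orders of an atom's changing bonds stands in every 100 labelled nitrogen and oxygen atoms, in the steps computed for this set as this one was, that have two or more such bonds and are more positive at the transition state than at either end of the path; N5 is among the 97 with the highest sum at the transition state.

For this migration of the diamino nitrogen across the four-atom ring, the calculation gives a 77.7 kcal/mol barrier in electronic energy above the minimum at the reactant end of the path at ωB97M-V/def2-TZVP//B3LYP-D3(BJ)/def2-SVP in the gas phase.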